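`CC(C)[C:2]([O:5][CH2:8][CH:6]=[CH2:1])=[S:4]>>CC(C)[C:2](=[O:5])[S:4][CH2:1][CH:6]=[CH2:8]`

`c1cc([C:2]([O:5][CH2:8][CH:6]=[CH2:1])=[S:4])ccn1>>c1cc([C:2](=[O:5])[S:4][CH2:1][CH:6]=[CH2:8])ccn1`

Each of the two reactions drawn here, read from left to right, is a [3,3] rearrangement of an O-allylic thiono compound to the S-allylic thiolo compound, drawn as one step.

Same core in both the isopropyl member and the 4-pyridyl member: a thiocarbonyl carbon, C2, double-bonded to S4 and single-bonded to O5, with an allyl chain on O5. That chain runs from O5 to the methylene C8, on to C6, and ends in the methylene C1, with the double bond between C6 and C1. The reacting atoms are S4, C2, O5, C8, C6 and C1, a ring of six atoms. Across that ring, S4-C1 forms and O5-C8 breaks. In the same step C2-O5 rises to a double bond, S4-C2 drops to a single bond, C8-C6 rises to a double bond and C6-C1 drops to a single bond. The one change is the group on C2. In the isopropyl member it is an isopropyl group, joined through its methine carbon. In the 4-pyridyl member it is a pyridine ring, joined through the ring carbon opposite the ring nitrogen. Either group sits directly on C2, which keeps S4 and O5 as neighbours and stands next to both atoms that swap partners. Each product is a thiolo compound: C2 carries the carbonyl oxygen O5 and S4, and S4 carries the allyl chain, now attached through C1 and ending in the methylene C8.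

No lower barrier is named where the two lie within 1.0 kcal/mol; all barriers here are electronic energies in the gas phase; the energies at both levels rest on the geometries optimised at B3LYP-D3(BJ)/def2-SVP; for either member a barrier is the height above the reactant at its lowest located minimum. The members are compared by their chair transition states, and the boat ones are left out.

The isopropyl member's barrier stands at 31.6 kcal/mol and the 4-pyridyl member's at 30.9 kcal/mol at B3LYP/def2-SVP; the gap, 0.7 kcal/mol, is too close to call.

The isopropyl member comes to a barrier of 30.1 kcal/mol at B3LYP-D3(BJ)/def2-SVP, the 4-pyridyl member to one of 28.0 kcal/mol; the 4-pyridyl member's is the lower by 2.1 kcal/mol.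

With the change of level the isopropyl member's barrier moves by -1.5 kcal/mol and the 4-pyridyl member's by -2.9 kcal/mol; the 4-pyridyl member's barrier less the isopropyl member's makes a gap of -0.7 kcal/mol before the change and of -2.1 kcal/mol after, a move of 1.4 kcal/mol.

For the 143 pairs counted in this class, which 121 reactions make up, 2.5 kcal/mol is the median size of a barrier's move and 0.8 kcal/mol that of a gap's; eight of ten gaps move by 1.6 kcal/mol or less; of the 77 pairs whose gap is called at B3LYP/def2-SVP, the order at B3LYP-D3(BJ)/def2-SVP is the same in 55, the reverse in 3 and too close to call in 19; this pair is one of those counted.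

When a further pair of the class is taken up, the gap at B3LYP-D3(BJ)/def2-SVP is estimated as the gap at B3LYP/def2-SVP, plus or minus 1.6 kcal/mol in eight cases of ten; a single barrier is another matter: its median move, 2.5 kcal/mol, is at least twice the gap's, 0.8 kcal/mol; the 1.6 kcal/mol comes from the spread of the gaps' moves and says nothing of the error of either level.

For this pair the gap's move is 1.4 kcal/mol: within the 1.6 kcal/mol that covers eight cases of ten; too close to call at B3LYP/def2-SVP, the pair's order is called at B3LYP-D3(BJ)/def2-SVP: the 4-pyridyl member has the lower barrier.

How often such an estimate holds was counted on some computed cases of the class; for further cases it may hold less often.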